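`C[O:4][C:2]CC1CC1.CC[SiH3:5]`

When silicon and hydrogen both have to reach C2, which of them gets there ahead of the other? The reaction as drawn is `C[O:4][C:2]CC1CC1.CC[SiH3:5]>>CC[SiH2:5][C@@H:2](CC1CC1)[O:4]C`. As drawn, from left to right, this step is an insertion of a singlet carbene into the Si-H bond of a hydrosilane. Partner A is `C[O:4][C:2]CC1CC1`, which bears C2 and O4, and partner B is `CC[SiH3:5]`, which bears Si5 and H5.

On the left, C2 has two neighbours: O4, with its methyl group, and a methylene group. That methylene group leads on to a ring of three carbons. Si5 carries an ethyl group, H5 and two further hydrogens. On the right, C2 has four neighbours: Si5, the former H5, O4 and the methylene group. Two bonds form, C2-Si5 and C2-H5, and one breaks, Si5-H5. So both new bonds end on the same carbon, and H5 moves from silicon to carbon. Three things have to be known: what these bonds are doing at the saddle point, which way electrons have moved between the partners, and what the passage costs.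

Charges are IAO charges and bond orders are Wiberg bond orders in the IAO basis, at B3LYP-D3(BJ)/def2-SVP.

Geometry is the place to begin. The optimised saddle-point structure has lengths of 2.23 Å for C2-Si5 and 2.03 Å for C2-H5 and 1.54 Å for Si5-H5 at the transition state. What are these lengths to be read against? In partner B, the bond that has to go starts from Si5-H5 measuring 1.49 Å at the reactant end of the path. The two new bonds end with C2-Si5 measuring 1.93 Å at the product end of the path and C2-H5 measuring 1.11 Å.

Can a length alone say how far a bond has come? For that, the bond orders are needed. C2-Si5 has made 45% of its change in bond order at the transition state. Against that, C2-H5 has made 18% of its change in bond order. At the transition state, C2-Si5 is further along than C2-H5, because the bond order of C2-H5 at the transition state, 0.17, is smaller than that of C2-Si5, 0.42. And what of H5, caught between its old neighbour and its new one? Si5-H5 has made 22% of its change in bond order at the transition state, and at the transition state, Si5-H5 and C2-H5 are about equally far along. Where on the path does the saddle point lie? On average the three forming and breaking bonds stand at 28% of their change in bond order at the transition state, and this is an early transition state. What of O4-C2, drawn single on both sides? The calculation has a bond order of 1.35 for O4-C2 at the transition state.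

Which partner gives electrons? Partner A has given up 0.11 e of charge at the transition state, and partner B has taken up 0.11 e of charge at the transition state. The carbon at the centre of all this carries -0.04 e on C2 at the reactant end of the path and then 0.02 e on C2 at the transition state.

Now the cost, which needs a convention. Energies are given in electronic energy at ωB97M-V/def2-TZVP//B3LYP-D3(BJ)/def2-SVP in the gas phase and a barrier is counted from the complex of the two partners, unless something else is named. What does it take to bend each partner into its saddle-point shape? The electronic distortion energy of partner A at B3LYP-D3(BJ)/def2-SVP in the gas phase, 1.6 kcal/mol, is smaller than that of partner B, 9.5 kcal/mol. Set against this bending stands an electronic interaction energy of -13.5 kcal/mol between the two distorted partners at the transition state at B3LYP-D3(BJ)/def2-SVP in the gas phase.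

How high is the step, then? The calculation arrives at a barrier that comes to 5.1 kcal/mol in electronic energy above the complex of the two partners at ωB97M-V/def2-TZVP//B3LYP-D3(BJ)/def2-SVP in the gas phase. And where does the step end? Beyond the saddle point comes a reaction energy that comes to -59.5 kcal/mol in electronic energy between the minima at the two ends of the path at ωB97M-V/def2-TZVP//B3LYP-D3(BJ)/def2-SVP in the gas phase.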